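`C[SiH2:7][CH2:9]/[CH:6]=[CH:4]/c1ccoc1>>C[SiH2:7][C@H:4](c1ccoc1)[CH:6]=[CH2:9]`

`C[SiH2:7][CH2:9]/[CH:6]=[CH:4]/c1ccc(F)cc1>>C[SiH2:7][C@H:4](c1ccc(F)cc1)[CH:6]=[CH2:9]`

As drawn, from left to right, either reaction is a 1,3-silyl shift of an allylsilane.

What stays the same in both reactions is the reacting frame. In the 3-furyl member and in the 4-fluorophenyl member alike, the silicon atom Si7 carries one methyl group and two hydrogens, and it is bonded to C9, the methylene carbon at one end of a three-carbon chain. C9 is joined to C6, and C6 is joined by a double bond to C4, the far end of the chain. In both reactions, Si7-C4 forms and Si7-C9 breaks, so the silicon ends up on the other end of the chain. C9-C6 rises to a double bond, and C6-C4 drops to a single bond.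

The one group that is changed is the ring on C4, and it stands directly on an atom that gains a bond. In the 3-furyl member it is a five-membered ring with one oxygen, attached through a carbon that is not bonded to that oxygen. In the 4-fluorophenyl member it is a six-membered carbon ring with fluorine on the carbon opposite the point of attachment. Each product has C4 bonded to silicon, hydrogen, the unchanged ring and C6, with C9 now a terminal methylene carbon of a vinyl group.

The zero of both barriers is the reactant at its lowest located minimum; the energies at both levels rest on the geometries optimised at B3LYP-D3(BJ)/def2-SVP; the kind of energy and the medium stay the same throughout: electronic energy, in the gas phase; two barriers that lie 1.0 kcal/mol or less apart count as too close to call.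

At B3LYP-D3(BJ)/def2-SVP one finds a barrier of 50.9 kcal/mol for the 3-furyl member and of 47.9 kcal/mol for the 4-fluorophenyl member: the 4-fluorophenyl member has the lower barrier, by 3.0 kcal/mol.

At ωB97M-V/def2-TZVP, the 3-furyl member has a barrier of 50.1 kcal/mol and the 4-fluorophenyl member one of 47.1 kcal/mol; the 4-fluorophenyl member's is the lower by 3.0 kcal/mol.

The barriers move by -0.8 kcal/mol for the 3-furyl member and by -0.8 kcal/mol for the 4-fluorophenyl member between B3LYP-D3(BJ)/def2-SVP and ωB97M-V/def2-TZVP: taken as the 4-fluorophenyl member's barrier less the 3-furyl member's, the gap is -3.0 kcal/mol before the change and after, the same to the tenth.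

With 245 pairs of 186 reactions of this class counted, a single barrier moves by a median of 0.8 kcal/mol, the gap of a pair by a median of 0.5 kcal/mol, signs left aside; eight of ten gaps stay within 1.5 kcal/mol; the order that is called at B3LYP-D3(BJ)/def2-SVP, in 158 pairs, stands at ωB97M-V/def2-TZVP in 135, is turned round in none and is too close to call in 23; this pair is one of those counted.

Turning to a further pair of the class, the gap at ωB97M-V/def2-TZVP is usually found within 1.5 kcal/mol of the gap at B3LYP-D3(BJ)/def2-SVP; a single barrier moves further, though by less than twice as much: 0.8 kcal/mol in the median against 0.5 kcal/mol; the 1.5 kcal/mol comes from the spread of the gaps' moves and says nothing of the error of either level.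

With 0.0 kcal/mol, the move of this pair's gap lies within the allowance of 1.5 kcal/mol; the 4-fluorophenyl member has the lower barrier at B3LYP-D3(BJ)/def2-SVP and at ωB97M-V/def2-TZVP alike: the order holds.

How often such an estimate holds was counted on some computed cases of the class; for further cases it may hold less often.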